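The bonds to look at in `CN(C)C(=O)[C:5]1=[C:6](Cl)[C:2](=[O:1])[C:9](=[O:4])[O:3]1>>CN(C)C(=O)[C:5]([C:6](Cl)=[C:2]=[O:1])=[O:3].[C-:9]#[O+:4]` are O3-C9 and C9-C2: two bonds break, and both of them end at C9. As drawn, from left to right, this step is a loss of carbon monoxide from a furan-2,3-dione to an alpha-oxoketene.

What stands at the reacting atoms in the reactant? The ring has five members: O3, C5, C6, C2 and C9. A double bond joins C5 and C6. C5 is bonded to the ring oxygen O3 and carries the dimethylamide group, whose carbonyl carbon sits on C5 and whose nitrogen bears two methyl groups. C6 carries a chlorine atom. C2 and C9 are neighbouring carbonyl carbons: C2 bears the oxygen O1, and C9 bears the oxygen O4 and closes the ring through O3.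

What departs? Once O3-C9 and C9-C2 are broken, C9 has O4 as its one remaining partner, and this pair is the carbon monoxide of the right-hand side. C9-O4 rises to a triple bond, drawn with a formal negative charge on C9 and a formal positive charge on O4.

What becomes of the remaining atoms? The five-membered ring is open, and an acyclic chain runs from O3 through C5 and C6 to C2 and O1. O3-C5 rises to a double bond, which makes C5 a ketone carbon. C6-C5 drops to a single bond. C2-C6 rises to a double bond, and C2 now has C6 and O1 as its two neighbours, the central carbon of the ketene. The chlorine atom stays on C6 and the dimethylamide group stays on C5.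

Electronic energies in the gas phase, barriers from the reactant at its lowest located minimum; both levels on geometries from B3LYP-D3(BJ)/def2-SVP. 28.7 kcal/mol at B3LYP/def2-SVP, 28.1 kcal/mol at B3LYP-D3(BJ)/def2-SVP: this step's barrier moves by -0.6 kcal/mol between the two. The class's own record, 219 steps computed alike: a median move of -0.5 kcal/mol, eight of ten from -1.0 kcal/mol to -0.2 kcal/mol: this step lies inside that span. A small median move, -0.5 kcal/mol: on a next step of this class computed alike allow for 0.5 kcal/mol around the barrier at B3LYP/def2-SVP with the median added: so near the sum came to the barrier at B3LYP-D3(BJ)/def2-SVP in eight of ten or more of these steps. For this step the sum is 28.2 kcal/mol and the barrier at B3LYP-D3(BJ)/def2-SVP 28.1 kcal/mol: 0.1 kcal/mol apart, within the allowance.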